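`O=c1o[c:3](-c2ccccc2)[cH:5][cH:8][cH:2]1.[CH:1]#[CH:6]>>O=C1O[C@@:3]2(c3ccccc3)[CH:5]=[CH:8][C@@H:2]1[CH:1]=[CH:6]2`

`O=c1o[c:3](-c2ccccc2)[cH:5][cH:8][cH:2]1.OC[C:1]#[CH:6]>>O=C1O[C@@:3]2(c3ccccc3)[CH:5]=[CH:8][C@@H:2]1[C:1](CO)=[CH:6]2`

Taken from left to right as drawn, the one reaction is a Diels-Alder reaction of a 2-pyrone with an alkyne and so is the other.

Both members start from one and the same pyrone: a six-membered ring of five carbons and one oxygen, with a ring carbonyl and a phenyl group. C3 bears the phenyl group and is bonded to the ring oxygen, C2 is bonded to the carbonyl carbon, and C5 and C8 lie between them. The left-hand side of each reaction holds two separate molecules, this pyrone and an alkyne with the triple bond C1-C6. The right-hand side of each holds one molecule, a bridged bicycle.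

Two bonds form in both reactions: C2-C1 and C3-C6. C3 and C2 are the bridgeheads of the product, joined by three bridges: C5 and C8; C6 and C1; the ring oxygen and the carbonyl carbon. C1-C6, triple on the left-hand side, is a double bond on the right-hand side. C8-C5 rises to a double bond. C2-C8 drops to a single bond, and C5-C3 does too.

The one group that changes stands on C1, an atom whose bonds change. The hydrogen member has a hydrogen there and the hydroxymethyl member has a hydroxymethyl group. On the left-hand side that group sits on an alkyne carbon. On the right-hand side it sits on an alkene carbon, with C2 and C6 as its neighbours.

Lower means more negative or less positive, and a lower member is named only where the two differ by more than 1.0 kcal/mol; the reaction energies compared are electronic ones, from the single level B3LYP-D3(BJ)/def2-SVP; one definition serves both members: right-hand side less left-hand side, taken between the separate, relaxed molecules of the two sides; the same structures, those optimised in the gas phase, are used in both media.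

The hydrogen member's reaction energy in the gas phase amounts to -32.6 kcal/mol, the hydroxymethyl member's to -34.3 kcal/mol: the hydroxymethyl member is lower in reaction energy by 1.7 kcal/mol.

In a conductor-like polarizable continuum model of acetonitrile the reaction energy of the hydrogen member is -29.7 kcal/mol and that of the hydroxymethyl member -32.0 kcal/mol; the two differ by 2.3 kcal/mol, with the hydroxymethyl member the lower.

Subtracting the hydrogen member's reaction energy from the hydroxymethyl member's gives the energy of a formal exchange: the hydroxymethyl member's reaction forwards, the hydrogen member's backwards.

The step from the gas phase to the conductor-like model of acetonitrile changes the reaction energy of the hydrogen member by +2.9 kcal/mol and that of the hydroxymethyl member by +2.3 kcal/mol; with its sign, the difference is -1.7 kcal/mol before and -2.3 kcal/mol after the change, 0.6 kcal/mol apart.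

For this class the count runs over 533 pairs, which draw on 315 reactions: one reaction energy shifts by 2.0 kcal/mol and a pair's difference by 0.5 kcal/mol (median sizes); in eight pairs out of ten the difference changes by 0.9 kcal/mol at most; a lower member is named in the gas phase in 414 pairs; in the conductor-like model of acetonitrile that member stays lower in 383, gives way in none, and the call is too close in 31; this pair was itself counted.

Looking ahead to the next pair of this class, estimate the difference in the conductor-like model of acetonitrile by the one in the gas phase; eight times out of ten the two lie within 0.9 kcal/mol; in 383 of the 414 ranked pairs the lower member stays the same; one reaction energy alone shifts by 2.0 kcal/mol in the median, at least double the 0.5 kcal/mol of a difference; the counts compare one setting with the other and give no verdict on the continuum model.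

This pair's own difference changes by 0.6 kcal/mol between the two settings, within the rule's 0.9 kcal/mol; the ranking is the same both times: the hydroxymethyl member lies lower in the gas phase and in the conductor-like model of acetonitrile.

How often such an estimate holds was counted on some computed cases of the class; for further cases it may hold less often.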